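We begin with the bonds, and the whole step goes on the board first: `[Au+:4]<-1(<-[P:5](C)(C)C)<-[C:3](#[C:2]1C)c1c(nc(c(C(=O)c2c(F)cccc2F)c1[O:1]CCCC)N)N>>[Au:4](<-[P:5](C)(C)C)[c:3]1c2c(c(c(N)nc2N)C(c2c(F)cccc2F)=O)[o+:1]([c:2]1C)CCCC`

In the drawing C2-O1 forms while Au4-C2 breaks.

The neural network potential OrbMol v2 yielded coordinates and energies.

Now we read the start, atom by atom. The central ring is a pyridine, and its nitrogen stands between carbons that each carry an amino group. The next ring carbon bears a ketone, whose other side is a phenyl ring with a fluorine on each carbon flanking the ketone attachment. The ring carbon after that carries O1, which bears a butyl group, and its neighbour carries C3. C3 is triply bonded to C2, and C2 bears a methyl group. Gold sits side-on on that alkyne, held by both C2 and C3.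

What happens here is the attack of an ortho heteroatom on an aryl alkyne bound to gold.

At the start Au4 holds trimethylphosphine.

The end of the drawing has a furan ring fused to the pyridine, with O1 in that ring still carrying its butyl group, and with gold on C3.

The drawing leaves the path open, and we put that to the board as questions. How far has O1 come toward C2 at the top of the barrier? How long does gold hold on to C2 along the way, and does it settle onto C3? Does the line through gold stay straight? And how far above the start do the top and the end lie?

We go through the answers atom by atom.

At the top of the barrier C2-O1 is 2.04 Å, in the final form 1.52 Å. Au4-C2 runs from 2.29 Å in the starting form to 2.79 Å at the top of the barrier and to 3.02 Å in the final form. Au4-C3 runs from 2.32 Å in the starting form to 2.11 Å at the top of the barrier and to 2.07 Å in the final form. At the top of the barrier C3-C2 measures 1.27 Å; it is 1.23 Å in the starting form and 1.33 Å in the final form. The angle Au4-C3-C2 is 73° in the starting form, 109° at the top of the barrier and 124° in the final form. At the top of the barrier the angle P5-Au4-C3 is 177°, in the final form 179°. Au4-P5 is 2.29 Å in the starting form, 2.30 Å at the top of the barrier and 2.31 Å in the final form.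

We leave the shape here.

OrbMol v2 approximates ωB97M-V/def2-TZVPD, and a small network taught at that level on similar steps corrected its electronic energies.

We write the energies in a column beside the drawing.

Counting starts at the starting minimum, in gas-phase electronic energy, where nothing else is named.

The path from start to end crosses a saddle point 20.1 kcal/mol above the start in electronic energy, and we write beside it 21.1 kcal/mol as the free energy of activation at 298 K and one atmosphere (low modes after Grimme).

The barrier comes from one initial conformer.

The end lies 14.7 kcal/mol above the start in electronic energy. In free energy at 298 K the end lies at 17.4 kcal/mol against the start.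

Thermal terms stem from the uncorrected potential.

Zero-point energy is left out of the electronic energies. The complex is a singly charged cation, treated without a counterion.

Only this step of the cycle was calculated.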